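As drawn, a methylene group stands at one end of the diazo unit and an oxazole ring at one end of the alkyne: `[CH2:2]=[N+:4]=[N-:8].c1coc([C:5]#[CH:9])n1>>c1coc([C:5]2=[CH:9][CH2:2][N:4]=[N:8]2)n1`. As drawn, from left to right, this step is a 1,3-dipolar cycloaddition of a diazo compound to an alkyne. The left-hand molecule, diazomethane, is a chain of three heavy atoms: C2, which bears two hydrogens, is double-bonded to N4, and N4 is double-bonded to the terminal N8. N4 carries a formal positive charge and N8 a formal negative charge. In the alkyne, a triple bond joins C5 and C9. C9 bears one hydrogen, and C5 is attached to the oxazole at the ring carbon between the ring oxygen and the ring nitrogen. The product is a neutral ring of five atoms: C5, C9, C2, N4 and N8. Two new bonds appear in it: C2-C9 joins the methylene carbon to the hydrogen-bearing alkyne carbon, and N8-C5 joins the terminal nitrogen to the alkyne carbon that holds the oxazole. No bond is gone outright: C2-N4 drops to a single bond, and C9-C5 drops to a double bond. Neither nitrogen carries a formal charge on the product side. C5 there has three neighbours: the oxazole carbon, C9 and N8. Each reaction energy is taken between the separate, relaxed molecules of the two sides; all energies are electronic energies in the gas phase; the two levels differ in how the energy is computed, not in the structures: the geometries are those of B3LYP-D3(BJ)/def2-SVP. For this step the calculation gives a reaction energy of -57.3 kcal/mol at B3LYP-D3(BJ)/def2-SVP and of -59.9 kcal/mol at ωB97M-V/def2-TZVP; that is a shift of -2.6 kcal/mol. Within the class, over 479 counted steps, the same change of level shifts the reaction energy by -2.4 kcal/mol in the median, by -4.2 kcal/mol to -0.6 kcal/mol in eight of ten; among those counted, this step lies inside that span. On a further step of the class, take 2.4 kcal/mol off the value at B3LYP-D3(BJ)/def2-SVP, and the result estimates that step's reaction energy at ωB97M-V/def2-TZVP, allowing 1.8 kcal/mol, that span's farthest reach from its median; the margin tells how well the one level can stand in for the other in this class, not how accurate either is. This step by the rule: -57.3 kcal/mol less 2.4 kcal/mol comes to -59.7 kcal/mol; the calculation at ωB97M-V/def2-TZVP has -59.9 kcal/mol, a gap of 0.2 kcal/mol, inside the margin.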